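The forecaster had before it only the two drawn structures, the list of bonds that change, and the level and medium of the calculation to come; no energy, length or bond order was available to it. The reactant `CO[Si](OC)(OC)[C:7](=[CH2:1])/[CH:2]=[CH:9]\[CH3:5]` carries a trimethoxysilyl group on C7, which is joined by a double bond to the methylene carbon C1 and by a single bond to C2. C2 is doubly bonded to C9, and C9 bears the methyl carbon C5 with the hydrogen H5. In the product `CO[Si](OC)(OC)/[C:7]([CH3:1])=[CH:2]/[CH:9]=[CH2:5]` that hydrogen stands on C1. As drawn, H5-C5 breaks and H5-C1 forms. C7-C1 drops to a single bond and C2-C7 rises to a double bond. C9-C2 drops to a single bond and C5-C9 rises to a double bond.

The forecaster reasoned that the hydrogen would pass from C5 to C1 within a closed loop of six atoms while the double bonds shift. It expected a high barrier, since a strong bond from carbon to hydrogen would have to be partly given up while the chain arranges itself into the loop. The forecaster thought that the silyl group, placed on a carbon that is neither end of the transfer, could only trim that barrier slightly. The forecaster judged the two sides to be close in energy, and it inferred that the transition state should be central. The hydrogen was expected to lie roughly midway between C5 and C1, with the forming bond guessed slightly longer than the breaking one.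

Geometry comes before energy in the computed account. The optimised saddle point has H5-C1 measuring 1.43 Å at the transition state, and the forecast of 1.43 Å for H5-C1 came out exactly right, which counts as a hit. The same hydrogen starts with H5-C5 measuring 1.10 Å at the reactant end of the path. In the saddle-point structure the calculation finds H5-C5 measuring 1.43 Å at the transition state; for this breaking bond, the forecast of 1.40 Å for H5-C5 came out 0.03 Å too short, which counts as a hit.

How far the bonds have changed is a question of bond orders, and here charges are IAO charges and bond orders are Wiberg bond orders in the IAO basis, at B3LYP-D3(BJ)/def2-SVP. At the saddle point the calculation gives H5-C1 with a bond order of 0.46 at the transition state and H5-C5 with a bond order of 0.47. Along the carbon chain it shows C7-C1 with a bond order of 1.36, C2-C7 with a bond order of 1.43 and C9-C2 with a bond order of 1.46, and the remaining link is C5-C9 with a bond order of 1.38. The two forming and breaking bonds have made 50% of their change in bond order on average. The blind forecast that the transition state would be central holds: the transition state is central.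

There remains the height of the saddle point. As a convention, energies are given in electronic energy with zero-point energy at ωB97X-D/def2-TZVP//B3LYP-D3(BJ)/def2-SVP in the gas phase, unless something else is named, and a barrier is counted from the reactant at its lowest located minimum. The climb comes out as a barrier of 33.0 kcal/mol in electronic energy with zero-point energy above the reactant at its lowest located minimum at ωB97X-D/def2-TZVP//B3LYP-D3(BJ)/def2-SVP in the gas phase. On this quantity, the blind forecast of 34.0 kcal/mol for the barrier in electronic energy with zero-point energy above the reactant at its lowest located minimum at ωB97X-D/def2-TZVP//B3LYP-D3(BJ)/def2-SVP in the gas phase came out 1.0 kcal/mol too high, which counts as a hit.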